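The bonds at issue carry their labels in the reaction as drawn: `c1(ccc(-c2oc(cc2)-c2ccc(/C(=N\[H])N)[c:3]c2OC[CH:5]=[CH2:8])cc1)/C(=N/[H])N>>c1(ccc(/C(=N/[H])N)cc1)-c1ccc(o1)-c1c2OC[C@H:5]([c:3]2c(/C(=N\[H])N)cc1)[CH2:8]`. C5-C3 forms, joining the ring carbon C3 to the inner alkene carbon C5 of the allyl group, and C8-C5 becomes single. The reaction is a five-membered ring closure by an aryl radical on an allyl group. In the reactant, C3 bears no hydrogen and stands between two substituted ring carbons: one carries an amidine group, the other the ether oxygen of the allyl group. From that oxygen a methylene group leads to C5, and C8 is the terminal methylene of the double bond. The far side of the molecule, beyond the furan ring, holds a second amidine group on a benzene ring, and none of those atoms bears a label. In the product, C5 is a ring carbon bonded to C3, and C8 stands outside the ring as a methylene group with the unpaired electron. How far apart are C5 and C3 in the transition state, and how much has C8-C5 stretched there? The optimised saddle point shows C5-C3 measuring 2.33 Å in the transition state and C8-C5 at 1.34 Å at the saddle. Set beside these are C8-C5 at 1.32 Å at the reactant end of the path, C8-C5 at 1.48 Å at the end of the path and C5-C3 at 1.53 Å in the path's last minimum. How high is the barrier, and what reaction energy belongs to the step? The origin of energies and coordinates is OrbMol v2 (a neural network potential). In what follows, the scale is gas-phase electronic energy, from the reactant-side minimum. The computation returns a barrier of 1.8 kcal/mol. Next comes a reaction energy of -33.2 kcal/mol, between the two end minima. The path began from a single starting conformer. The potential imitates ωB97M-V with def2-TZVPD.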